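`CC(C)(C)[C@:8]1(C)[CH:9]=[CH:1][O:5]1>>CC(C)(C)/[C:8](C)=[CH:9]/[CH:1]=[O:5]`

`C[C@:8]1(Cl)[CH:9]=[CH:1][O:5]1>>C/[C:8](Cl)=[CH:9]\[CH:1]=[O:5]`

Read from left to right, both reactions drawn here are of one class: each is a four-electron ring opening of a 2H-oxete.

The tert-butyl member and the chloro member start from the same core: a four-membered ring of three carbons and one oxygen, with one carbon-carbon double bond in it. Going round the ring, the atoms are C8, C9, C1 and O5; C9 and C1 each carry one hydrogen and share the double bond, and O5 joins C1 to C8. In both reactions O5-C8 breaks, C1-C9 drops to a single bond, O5-C1 rises to a double bond and C9-C8 rises to a double bond. C8 carries a methyl group in both members. Its other group is the one change: tert-butyl in the tert-butyl member, chlorine in the chloro member. That group sits directly on C8, an atom of the breaking bond. Each product is an open-chain unsaturated aldehyde, with C1 and O5 as the aldehyde group.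

One set of geometries, from the gas phase, serves both media; the two barriers have the same kind of zero: the reactant at its lowest located minimum; the kind of energy and the level stay the same throughout: electronic energy, at B3LYP-D3(BJ)/def2-SVP; at 1.0 kcal/mol or less a gap counts as too close to call.

For the tert-butyl member the barrier in the gas phase is 23.9 kcal/mol, for the chloro member it is 20.2 kcal/mol, a gap of 3.7 kcal/mol with the chloro member as the lower.

In a conductor-like polarizable continuum model of acetonitrile, the tert-butyl member has a barrier of 21.4 kcal/mol and the chloro member one of 19.8 kcal/mol, a gap of 1.6 kcal/mol with the chloro member as the lower.

From the gas phase to the conductor-like model of acetonitrile the tert-butyl member's barrier moves by -2.5 kcal/mol and the chloro member's by -0.4 kcal/mol; taken as the chloro member's barrier less the tert-butyl member's, the gap is -3.7 kcal/mol in the gas phase and -1.6 kcal/mol in the conductor-like model of acetonitrile, a move of 2.1 kcal/mol.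

Across 368 counted pairs of 264 reactions in this class, barriers move by 1.8 kcal/mol in the median, gaps by 0.4 kcal/mol, each taken without its sign; in eight of ten pairs the gap moves by 0.9 kcal/mol at most; among the 296 pairs with a called gap in the gas phase the order is the same in the conductor-like model of acetonitrile for 287, the other way round for none and too close to call for 9; the count takes in this pair too.

Where a further pair of the class comes in, the estimate of the gap in the conductor-like model of acetonitrile is the gap in the gas phase, to within 0.9 kcal/mol in eight cases of ten; a barrier by itself moves by 1.8 kcal/mol in the median, at least twice as far as a gap (0.4 kcal/mol); these numbers leave aside how near the continuum model comes to the truth.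

This pair's gap moves by 2.1 kcal/mol, beyond the allowance of 0.9 kcal/mol; the order of the two holds, with the chloro member the lower in the gas phase as in the conductor-like model of acetonitrile.

How often such an estimate holds was counted on some computed cases of the class; for further cases it may hold less often.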